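The formyl member: `[CH2:8]=[CH:2][CH:5]=[O:4].C1C[CH:9]=[CH:6]1>>C1C[C@H:9]2[O:4][CH:5]=[CH:2][CH2:8][C@@H:6]12`. The trifluoroacetyl member: `FC(F)(F)[C:5]([CH:2]=[CH2:8])=[O:4].C1C[CH:9]=[CH:6]1>>FC(F)(F)[C:5]1=[CH:2][CH2:8][C@@H:6]2CC[C@@H:9]2[O:4]1`. Taken from left to right as drawn, the one reaction is a hetero-Diels-Alder reaction of a heterodiene with an alkene and so is the other.

One swap separates the two: C5 bears a hydrogen in the formyl member and a trifluoromethyl group in the trifluoroacetyl member. Left-hand side, for both members: the heterodiene, a chain C8, C2, C5, O4 with double bonds C8-C2 and C5-O4, and the alkene, a four-membered ring with its double bond between C6 and C9. Right-hand side, for both: one bicyclic molecule, in which a six-membered ring of C8, C2, C5, O4, C9 and C6 shares the C6-C9 bond with the four-membered ring. New on the right: C8-C6 and O4-C9. No bond breaks outright. C8-C2, C5-O4 and C6-C9 each drop to a single bond, and C2-C5 rises to a double bond. The trifluoromethyl group stands on C5 on both sides, so it is on an atom whose bonds change. On the left, C5 is the carbonyl carbon; on the right, it is the ring carbon between O4 and C2, one end of the ring's double bond. C5 is next to O4, an end of the new O4-C9 bond, and takes part in neither new bond itself.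

Neither the kind of energy nor the level changes: each number is an electronic reaction energy at B3LYP-D3(BJ)/def2-SVP; either member's reaction energy is a difference between the separate, relaxed molecules of the two sides: right-hand side less left-hand side; two reaction energies within 1.0 kcal/mol of each other are too close to call; otherwise the more negative one is named as the lower; structures are not part of the comparison: reactants and products are the gas-phase ones in both media. The formyl member's reaction energy in the gas phase amounts to -37.0 kcal/mol, the trifluoroacetyl member's to -41.2 kcal/mol; the trifluoroacetyl member's reaction energy is the lower of the two, by 4.2 kcal/mol. In a conductor-like polarizable continuum model of toluene the formyl member shows a reaction energy of -35.5 kcal/mol, the trifluoroacetyl member one of -40.4 kcal/mol, so that the trifluoroacetyl member lies 4.9 kcal/mol lower. The trifluoroacetyl member's reaction energy less the formyl member's equals the energy of an exchange on paper, in which the trifluoroacetyl member's reaction runs forwards and the formyl member's backwards. As the medium changes, the formyl member's reaction energy shifts by +1.5 kcal/mol, the trifluoroacetyl member's by +0.8 kcal/mol; with its sign, the difference is -4.2 kcal/mol before and -4.9 kcal/mol after the change, 0.7 kcal/mol apart. For 112 pairs from 141 reactions of the class, signs aside, the median is 1.4 kcal/mol for a reaction energy's shift and 0.3 kcal/mol for a difference's change, and 0.7 kcal/mol bounds the change in eight pairs out of ten; 76 pairs can be ranked in the gas phase, and in the conductor-like model of toluene the ranking is unchanged in 74, reversed in none and lost, as too close, in 2; that count includes this pair. In the case of one more pair from this class, carry the difference in the gas phase over unchanged; eight times out of ten the difference in the conductor-like model of toluene lies within 0.7 kcal/mol of that; the lower member stays the lower in 74 of 76 pairs that can be ranked; single reaction energies are shifted at least twice as much, 1.4 kcal/mol against 0.3 kcal/mol in the median; whether the continuum model is right in itself, these counts do not say. The rule, applied to this pair, misses by 0.7 kcal/mol, within the 0.7 kcal/mol allowed; and the trifluoroacetyl member keeps the lower reaction energy from the gas phase to the conductor-like model of toluene.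

How often such an estimate holds was counted on some computed cases of the class; for further cases it may hold less often.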